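In `[CH3:6][OH:1].CCOC[CH:9]=[O:3]>>[CH2:6]=[O:1].CCOC[CH2:9][OH:3]`, the bonds to be made are H6-C9 and H1-O3, and the bonds to be broken are H6-C6 and O1-H1. As drawn, from left to right, this step is an uncatalysed transfer of two hydrogens from an alcohol to a carbonyl group. The alcohol is methanol, `[CH3:6][OH:1]`, whose C6 carries H6 and two further hydrogens and whose O1 carries H1. The carbonyl partner is ethoxyacetaldehyde, `CCOC[CH:9]=[O:3]`: C9 is double-bonded to O3 and carries one hydrogen and a methylene group, and that methylene group bears the oxygen of the ethoxy group. C6-O1 rises to a double bond in formaldehyde, `C=O`. C9-O3 drops to a single bond in ethoxyethanol, `CCOC[CH2:9][OH:3]`, where O3 is a hydroxyl oxygen and C9 a carbon with two hydrogens. A solvent model enters by single points alone, on the geometries optimised in the gas phase; a barrier is counted from the separated molecules; the barriers told here are electronic energies, all at B3LYP-D3(BJ)/def2-SVP. From a conductor-like polarizable continuum model of acetonitrile to the SMD (solvation model based on density) continuum model of acetonitrile this step's barrier goes from 22.6 kcal/mol to 21.5 kcal/mol: a change of -1.1 kcal/mol. With 249 steps of this class counted, the barrier shifts by a median of -0.8 kcal/mol, in eight of ten steps by -1.0 kcal/mol to -0.5 kcal/mol; this step is one of the counted; it lies below that span. For a further step that belongs to this class, take 0.8 kcal/mol off the value in the conductor-like model of acetonitrile, and the result estimates that step's barrier in the SMD model of acetonitrile, plus or minus 0.3 kcal/mol, the span's greatest distance from the median; the margin is as wide as the shift scatters in the class and says nothing of a model's accuracy. This step's barrier by the rule is 22.6 kcal/mol less 0.8 kcal/mol, which is 21.8 kcal/mol; the barrier computed in the SMD model of acetonitrile is 21.5 kcal/mol, so that 0.3 kcal/mol lies between the two, inside the margin; the barrier in the conductor-like model of acetonitrile, left as it is, lies 1.1 kcal/mol from the value computed in the SMD model of acetonitrile; the margin goes by the span's longer side, so a step past the end that lies nearer the median may still be inside it. On the same geometries the more reliable ωB97M-V/def2-TZVP puts this step's gas-phase barrier 9.6 kcal/mol higher than B3LYP-D3(BJ)/def2-SVP does.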